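Look with me at the groups around the reacting atoms in this step: `CCC(=O)c1cccc[c:8]1[O:4]/[C:6](C)=[N:9]/C>>CCC(=O)c1cccc[c:8]1[N:9](C)[C:6](C)=[O:4]`. The step drawn here, read from left to right, is a Chapman rearrangement. On the left you have an aryl imidate. What sits at C8? It is a carbon of a benzene ring. One ring neighbour of C8 carries a propanoyl group, a ketone with an ethyl chain, and the other ring neighbour carries a hydrogen. C8 holds O4, and O4 links the ring to C6. What does C6 carry? It has a methyl group and a double bond to N9, and N9 has a methyl group of its own. Do you find a formal charge anywhere? You find none, on either side of the arrow. On the right you have an amide, an isomer of the reactant with its atoms joined differently. Which bonds are new, and which are gone? C8-N9 forms, a new bond that ties N9 to the ring. C8-O4 breaks, and O4 is left bonded to C6 alone. What becomes of the link between those two atoms? O4-C6 rises to a double bond, and this is the carbonyl group of the amide. C6-N9 drops to a single bond. N9 now has three single bonds, to C8, to C6 and to its methyl carbon. By reaction energy is meant the difference between the reactant and the product, each at its lowest located minimum; the two levels differ in how the energy is computed, not in the structures: the geometries are those of B3LYP-D3(BJ)/def2-SVP; all energies are electronic energies in the gas phase. For this step the calculation gives a reaction energy of -17.9 kcal/mol at M06-2X/def2-TZVP and of -18.9 kcal/mol at ωB97M-V/def2-TZVP, a shift of -1.0 kcal/mol. In this class, with 151 steps counted, the same change of level shifts the reaction energy by -1.2 kcal/mol in the median, by -1.7 kcal/mol to -0.7 kcal/mol in eight of ten; this step, one of those counted, lies inside that span. For a further step in this class, take 1.2 kcal/mol off its reaction energy at M06-2X/def2-TZVP to estimate the one at ωB97M-V/def2-TZVP, allowing 0.5 kcal/mol, that span's farthest reach from its median; it is the shift's spread that the margin measures: how near either level comes to the true value is another matter. For this step the rule yields -17.9 kcal/mol less 1.2 kcal/mol, that is -19.1 kcal/mol, where ωB97M-V/def2-TZVP gives -18.9 kcal/mol, 0.2 kcal/mol away, inside the margin.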